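`C[CH:2]=[CH2:9].[H]/N=[CH:6]\[NH2:7]`

A methyl group sits on C2 of propene, and the other alkene carbon, C9, is a bare methylene end. The partner is formamidine: C6 bears H6, a double bond to an imine nitrogen and a single bond to the amino nitrogen N7, which carries H7 and one further hydrogen. The step as drawn is `C[CH:2]=[CH2:9].[H]/N=[CH:6]\[NH2:7]>>C[CH2:2][CH3:9].N=[C:6]=[NH:7]`. What changes in this step is this: two carbon-hydrogen bonds form, a carbon-hydrogen bond breaks, a hydrogen-nitrogen bond breaks, a carbon-nitrogen single bond becomes a double bond and a carbon-carbon double bond becomes a single bond; the class of this step holds steps that start from two molecules, taken from a public data set and computed anew, that share one pattern of such changes with it. Of a structure only the changing bonds, and which of them have an atom in common, decide on membership; 10 non-hydrogen atoms is the largest member's size. Two hydrogens change partners between the molecules. C2-H6 and C9-H7 form, while C6-H6 and N7-H7 break. In the same step N7-C6 rises to a double bond and C2-C9 drops to a single bond. At the saddle point the reacting atoms form a ring of six atoms, running C2, C9, H7, N7, C6, H6 and back to C2. The products are propane, `C[CH2:2][CH3:9]`, in which C2 now bears the former H6 and C9 bears the former H7, and the carbodiimide `N=[C:6]=[NH:7]`, whose C6 now bears no hydrogen and stands between two double bonds, with a single hydrogen remaining on N7. Barriers from the separated molecules, in electronic energy, in the gas phase, on geometries optimised at B3LYP-D3(BJ)/def2-SVP. +9.2 kcal/mol: by so much this step's barrier moves from B3LYP-D3(BJ)/def2-SVP, 45.9 kcal/mol, to ωB97M-V/def2-TZVP, 55.1 kcal/mol. The 62 steps of its class computed alike show +10.6 kcal/mol in the median for that change, eight of ten between +9.3 kcal/mol and +12.2 kcal/mol: this step lies under the lower end of that span. For a next step computed alike expect the barrier at ωB97M-V/def2-TZVP within 1.6 kcal/mol of its barrier at B3LYP-D3(BJ)/def2-SVP plus the class's median: of the steps counted, eight of ten or more bear that out. With nothing added this step's barriers at B3LYP-D3(BJ)/def2-SVP and at ωB97M-V/def2-TZVP lie 9.2 kcal/mol apart; the class's median added gives a sum of 56.5 kcal/mol, 1.4 kcal/mol away: within the allowance; that allowance is the span's longer side from the median: a step can lie beyond the end nearer the median and within the allowance. The 62 steps counted include this step.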